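Two bonds have to be made in `COC(=O)[C:3]#[N+:7][N-:1]C.[CH2:8]=[O:5]>>COC(=O)[C:3]1=[N:7][N:1](C)[CH2:8][O:5]1`: C3-O5 and N1-C8. The step drawn here, read from left to right, is a 1,3-dipolar cycloaddition of a nitrile imine to a carbonyl group.

Two further bonds change as drawn: the triple bond C3-N7 drops to a double bond, and the double bond O5-C8 drops to a single bond. Nothing comes apart in the drawing, and N1 and N7 are joined by a single bond on both sides of the arrow.

Take the two molecules in turn. The nitrile imine `C[N-:1][N+:7]#[C:3]C(=O)OC` has a short chain of three reacting atoms: C3, N7 and N1. C3 carries a methyl ester group through its carbonyl carbon and has no hydrogen. N7 stands in the middle, bears the formal positive charge and carries no substituent. N1, at the other end, bears the formal negative charge and a methyl group. The other molecule is formaldehyde, `[CH2:8]=[O:5]`, with C8 as a methylene carbon carrying two hydrogens and O5 carrying nothing else.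

The pairing as drawn puts O5 onto the ester-bearing end of the chain, C3, and C8 onto the methylated end, N1.

What is new in `COC(=O)[C:3]1=[N:7][N:1](C)[CH2:8][O:5]1` is a five-membered ring of one oxygen, two nitrogens and two carbons, and both formal charges are gone. C3 now bears the ester group, O5 and a double bond to N7, while N1 bears its methyl group and C8, and C8 is a ring methylene between N1 and O5.

Barriers from the separated molecules, in electronic energy, in the gas phase, on geometries optimised at B3LYP-D3(BJ)/def2-SVP. This step's barrier reads 7.8 kcal/mol at M06-2X/def2-TZVP and 5.8 kcal/mol at ωB97M-V/def2-TZVP, a move by -2.0 kcal/mol. In its class, 35 steps computed alike, the same change comes to -2.0 kcal/mol in the median and to between -3.3 kcal/mol and -1.5 kcal/mol in eight of ten: this step lies inside that span. What to allow for on a next step of this class computed alike: 1.3 kcal/mol around the barrier at M06-2X/def2-TZVP with the class's median added, as in eight of ten or more of these steps. On this step itself 7.8 kcal/mol with the median added gives 5.8 kcal/mol, 0.0 kcal/mol from the 5.8 kcal/mol at ωB97M-V/def2-TZVP: within that allowance; without the median added the miss is 2.0 kcal/mol; this step is itself among the 35 steps counted.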